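The forecaster had the structures in front of it, the bonds that change, the level and the medium, and it saw no number of the calculation. The reaction as drawn, with labels on the reacting atoms, is `CN1[CH2:9][CH:2]=[C:7](c2ccc(Cl)cc2)[CH2:8]1>>Cn1[cH:9][cH:2][c:7](-c2ccc(Cl)cc2)[cH:8]1.[H][H]`. The step drawn here, read from left to right, is a loss of dihydrogen from a five-membered ring (a 1,4-elimination across the ring).

What can be read off the drawing? C9 and C8 both stand on the ring nitrogen, and each gives up one hydrogen: H9 from C9, H8 from C8. C2 and C7 share the ring double bond, C7 carries the chlorophenyl group, and the nitrogen carries a methyl group. H9-H8 forms, while H9-C9 and C8-H8 break.

What should the step cost? The forecaster mistakenly pictured six electrons moving in a cyclic array through H9, C9, the nitrogen, C8 and H8, with the double bond between C2 and C7 completing the new sextet of the ring (the array in fact runs through that double bond rather than the nitrogen, whose lone pair completes the sextet). It argued that the step would be costly, because two strong carbon-hydrogen bonds would have to stretch before the new hydrogen-hydrogen bond gave much back. The forecaster assumed that the methyl group would take no part. It mistakenly took the chlorophenyl group, which stands on C7 next to C8, to be remote from the breaking bonds, and reasoned that it would shift the barrier only slightly. The forecaster reasoned that the gain from the new ring would be real but limited, and it concluded that the step would be near thermoneutral. On these costs the forecaster inferred a definite figure for the barrier.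

How far should the bonds have moved at the top of the climb? Both carbon-hydrogen bonds should be clearly elongated there. The forecaster argued that the distance between H9 and H8 would already be short, because the new bond would have to be developed to pay for the stretching.

What shape should the transition state take? The forecaster reasoned that the two breaking bonds were symmetric and that the step was near thermoneutral. It concluded that the transition state would be central rather than clearly early or late.

Now to the calculation, beginning with the height of the climb. Unless something else is named, an energy here is an electronic energy at ωB97M-V/def2-TZVP on geometries from B3LYP-D3(BJ)/def2-SVP in the gas phase, and a barrier is counted from the reactant at its lowest located minimum. Between the two sides of the equation lies a reaction energy of 6.3 kcal/mol in electronic energy between the separate, relaxed molecules of the two sides at ωB97M-V/def2-TZVP//B3LYP-D3(BJ)/def2-SVP in the gas phase. In electronic energy at this level, the step is more uphill than the forecaster's guess of near thermoneutral. For the climb itself the calculation arrives at a barrier of 47.9 kcal/mol in electronic energy above the reactant at its lowest located minimum at ωB97M-V/def2-TZVP//B3LYP-D3(BJ)/def2-SVP in the gas phase, and the blind forecast of 47.0 kcal/mol for the barrier in electronic energy above the reactant at its lowest located minimum at ωB97M-V/def2-TZVP//B3LYP-D3(BJ)/def2-SVP in the gas phase lies 0.9 kcal/mol under the calculated value and counts as a hit.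

What does the top of that climb look like? The optimised structure has a single imaginary frequency of 1642i cm-1. Of the stretching of the three forming and breaking bonds in the imaginary mode, H9-H8 makes up 59%.

Next comes the distance between the two departing hydrogens. The finished molecule has H9-H8 at 0.76 Å at the product end of the path. The saddle point has H9-H8 at 1.12 Å at the transition state, and the forecast of 0.95 Å for H9-H8 is 0.17 Å shorter than the calculated value.

What of the bonds that break? The bond to H8 begins with C8-H8 at 1.12 Å at the reactant end of the path. The stretched structure shows C8-H8 at 1.49 Å at the transition state, and the forecast of 1.55 Å for C8-H8 is 0.06 Å longer than the calculated value and counts as a hit. The partner bond on C9 begins with H9-C9 at 1.12 Å at the reactant end of the path and then shows H9-C9 at 1.51 Å at the transition state. H9-C9 at the transition state, 1.51 Å, and C8-H8, 1.49 Å, are about the same.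

Where does the charge on the two hydrogens go? Bond orders are Wiberg bond orders in the IAO basis and charges are IAO charges, at B3LYP-D3(BJ)/def2-SVP. The calculation assigns H9 with a charge of 0.10 e at the reactant end of the path, and then H9 with a charge of -0.02 e at the transition state. Its partner has H8 with a charge of 0.09 e at the reactant end of the path, and then H8 with a charge of -0.02 e at the transition state.

How far have the bonds come, and where on the path does the structure stand? The three bonds that form and break show an H9-H8 bond order of 0.39, an H9-C9 bond order of 0.47 and a C8-H8 bond order of 0.49. Inside the ring the carbon framework shows a C9-C2 bond order of 1.22, a C7-C8 bond order of 1.17 and a C2-C7 bond order of 1.58. At the transition state, H9-C9 and C8-H8 are about equally far along. Along the path the bonds change in one stage. On average the three forming and breaking bonds stand at 45% of their change in bond order at the transition state, with a synchronicity of 0.94 at the transition state. The blind forecast that the transition state would be central holds: this is a central transition state.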